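`CC(=O)OC[C:5]1=[CH:9][C@H:7](C)[S:8](=O)(=O)[CH2:4]1`

How far along its path does the saddle point of this step lie, and where does that place stand among the steps of its class?

At the reactant end of the path, before any bond has started to change, the sulfur atom S8 sits in an intact ring, and the step as drawn is `CC(=O)OC[C:5]1=[CH:9][C@H:7](C)[S:8](=O)(=O)[CH2:4]1>>CC(=O)OC[C:5](/[CH:9]=[CH:7]/C)=[CH2:4].O=[S:8]=O`.

As drawn, from left to right, this step is a cheletropic loss of sulfur dioxide from a 3-sulfolene to a diene.

The reactant is one ring of five atoms, which runs S8, C4, C5, C9, C7 and back to S8. S8 is a sulfone centre: it carries two oxygen atoms, each by a double bond, and it is bonded to the ring carbons C4 and C7. C4 is a methylene group that stands between S8 and C5. C5 and C9 share the one carbon-carbon double bond of the ring. C9 carries a single hydrogen and links that double bond to C7. C7 is a stereocentre: it carries one hydrogen and a methyl group, beside its bonds to C9 and S8. Outside the ring, C5 carries an acetoxymethyl group, a methylene linked through an oxygen atom to an acetyl group.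

The two carbons bonded to sulfur differ in what they bear: the methyl group sits on C7, and C4 has two hydrogens. The acetoxymethyl group sits on C5, which is the neighbour of both C4 and C9.

Now the bonds. Two bonds break, C7-S8 and C4-S8, and these are the two bonds that hold S8 in the ring. S8 leaves with its two oxygen atoms as sulfur dioxide, a molecule of three atoms. No new bond forms between atoms of the carbon chain. The chain stays in one piece, and the double bonds shift along it: C7-C9 rises to a double bond, C5-C4 rises to a double bond, and C9-C5 drops to a single bond.

The organic product is an open chain. C4 is now a methylene end, double-bonded to C5. C5 bears the acetoxymethyl group and is singly bonded to C9. C9 is double-bonded to C7, and C7 bears the methyl group at the end of the chain. As drawn, C5 and the methyl group stand on opposite sides of the double bond between C9 and C7, and C7 has ceased to be a stereocentre. Every bond of the acetoxymethyl group is the same on both sides of the arrow.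

How far a bond has come means the share that it has made of its change in Wiberg bond order between the path's two ends; energies are electronic, at B3LYP-D3(BJ)/def2-SVP, in the gas phase, counted from the minimum at the reactant end of the path. 16.1 kcal/mol is the barrier, -1.1 kcal/mol the reaction energy. At the saddle point C7-S8 measures 2.40 Å (bond order 0.30) and C4-S8 measures 2.22 Å (bond order 0.40). On the mean the two breaking bonds have come 54% of their way at the saddle point; the 408 steps of its class computed alike show a median of 54%, eight of ten between 50% and 58%: this step lies inside that span. These steps split at their median reaction energy, +1.1 kcal/mol: the half with the lower reaction energies has its saddle points at a median of 54%, the other half at 55%: within a point of each other: in this class the two halves do not part; this step is of the half with the lower reaction energies. The 87 classes computed alike, cut in three by their median reaction energies: in the most downhill third (-107.9 kcal/mol to -31.5 kcal/mol) the classes' saddle points lie at a median of 27%, in the middle third at 39%, in the third at the uphill end (-9.5 kcal/mol to +39.7 kcal/mol) at 51%; this step's class, at +1.1 kcal/mol, is of the last third; for related steps textbooks know this direction, the more downhill the earlier the saddle point, as the Hammond postulate. Eight of ten or more of the steps of this step's class keep within 4 points of its median; allow for as much on a next step of the class. Oxidised sulfur needs a larger basis than def2-SVP. With the geometries unchanged, a better level, ωB97M-V/def2-TZVP, gives this step a barrier of 30.8 kcal/mol and a reaction energy of +12.7 kcal/mol. In electronic energy the step is therefore uphill, not downhill. At ωB97M-V/def2-TZVP the median reaction energy for this step's class would be about +14 kcal/mol in place of +1.1 kcal/mol.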